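I begin with the drawing: `C[c:9]1[n:10][n:5][cH:4][n:11][n:6]1.COB(OC)[CH:1]=[CH2:3]>>COB(OC)[C@H:1]1[C@@:9]2(C)[N:10]=[N:5][C@H:4]([N:11]=[N:6]2)[CH2:3]1`. In the six-membered ring, C9 carries a methyl group and C4 carries only a hydrogen. The four ring nitrogens are N5, N6, N10 and N11. N6 and N10 flank C9, while N5 and N11 flank C4. On the alkene, C1 carries the boron with its two methoxy groups, and C3 is a methylene end. As drawn, from left to right, this step is a Diels-Alder reaction of an azine with an alkene. Two bonds form: C9-C1 and C4-C3. So the methyl-bearing carbon meets the boron-bearing carbon, and the hydrogen-bearing carbon meets the methylene end. C1-C3 drops to a single bond. C9-N6, C9-N10, N5-C4 and N11-C4 each drop to a single bond. N10-N5 rises to a double bond, and so does N6-N11. In the product, C1 and C3 form a two-carbon bridge between C9 and C4.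

That settles the bonds. Now the energies. The saddle point and the minima on both sides were optimised at B3LYP-D3(BJ)/def2-SVP, and every other level here is a single point on those geometries. How high is the barrier? What is the reaction energy? How far do these numbers differ from one level to the next? The level here is B3LYP-D3(BJ)/def2-SVP in the gas phase and the kind of energy electronic energy, save where another is named; a barrier is measured from the separated molecules.

I start at the geometry's own level. The calculation gives a barrier of 6.0 kcal/mol in electronic energy above the separated molecules at B3LYP-D3(BJ)/def2-SVP in the gas phase. For the step as a whole I note a reaction energy in electronic energy between the separate, relaxed molecules of the two sides at B3LYP-D3(BJ)/def2-SVP in the gas phase that comes to -22.3 kcal/mol. I keep both numbers as my reference.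

Next comes the first single point. The computed climb is a barrier of 17.1 kcal/mol in electronic energy above the separated molecules at B3LYP/6-31G(d)//B3LYP-D3(BJ)/def2-SVP in the gas phase. For the whole step I write down a reaction energy in electronic energy between the separate, relaxed molecules of the two sides at B3LYP/6-31G(d)//B3LYP-D3(BJ)/def2-SVP in the gas phase that comes to -13.1 kcal/mol. Now the shift against my reference. Set against B3LYP-D3(BJ)/def2-SVP, B3LYP/6-31G(d)//B3LYP-D3(BJ)/def2-SVP raises the barrier, counted from the separated molecules, by 11.1 kcal/mol, both in electronic energy in the gas phase.

Last comes the second single point. This calculation yields a barrier of 13.1 kcal/mol in electronic energy above the separated molecules at ωB97X-D/def2-TZVP//B3LYP-D3(BJ)/def2-SVP in the gas phase. Across the step I note a reaction energy in electronic energy between the separate, relaxed molecules of the two sides at ωB97X-D/def2-TZVP//B3LYP-D3(BJ)/def2-SVP in the gas phase that comes to -22.7 kcal/mol. One shift remains to write down. Set against B3LYP-D3(BJ)/def2-SVP, ωB97X-D/def2-TZVP//B3LYP-D3(BJ)/def2-SVP raises the barrier, counted from the separated molecules, by 7.1 kcal/mol, both in electronic energy in the gas phase.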